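`C=CC[N+:9](=[CH2:3])[O-:7].CCO[C:4]#[CH:8]`

Five atoms carry every change of this step: C3, N9 and O7 of `C=CC[N+:9](=[CH2:3])[O-:7]`, and C4 and C8 of `[CH:8]#[C:4]OCC`. At the saddle point these reacting atoms form a ring of five. In the first molecule N9 bears the allyl group and a formal positive charge, is drawn with a double bond to the methylene carbon C3, and is bonded to O7, which bears the formal negative charge. In the second molecule C4 bears the ethoxy group and is drawn with a triple bond to C8, the end that holds a hydrogen. Two bonds form: C3-C8 is a new bond between the two carbon ends, and O7-C4 is a new bond from oxygen to the carbon with the ethoxy group. C3-N9 drops to a single bond. The bond C8-C4 is drawn double in the product `C=CC[N:9]1[CH2:3][CH:8]=[C:4](OCC)[O:7]1`, where both formal charges are gone and the allyl group remains on N9, untouched. The labelled reaction is `C=CC[N+:9](=[CH2:3])[O-:7].CCO[C:4]#[CH:8]>>C=CC[N:9]1[CH2:3][CH:8]=[C:4](OCC)[O:7]1`.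

The saddle point and the minima on both sides were optimised at B3LYP-D3(BJ)/def2-SVP, and each of the other levels is a single point on those structures. How high is the barrier at the level of the geometries? What does each of the other levels give for it, and by how much does each number stand apart from that of the geometries' own level? A convention comes before the answers: unless something else is named, an energy here is an electronic energy at B3LYP-D3(BJ)/def2-SVP in the gas phase, and a barrier is counted from the separated molecules.

For the climb to the saddle point, keeping the structures of the saddle point and of the minima on both sides as B3LYP-D3(BJ)/def2-SVP gave them, the barrier in electronic energy above the separated molecules in the gas phase is 4.3 kcal/mol at B3LYP-D3(BJ)/def2-SVP, 6.3 kcal/mol at M06-2X/6-31G(d), 10.8 kcal/mol at M06-2X/def2-TZVP, 7.7 kcal/mol at PBE0-D3(BJ)/def2-TZVP and 11.8 kcal/mol at ωB97X-D/def2-TZVP.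

The energy of the ring closure as a whole is the next quantity. The optimisation level yields a reaction energy of -59.5 kcal/mol in electronic energy between the separate, relaxed molecules of the two sides at B3LYP-D3(BJ)/def2-SVP in the gas phase. With the next level comes a reaction energy of -67.1 kcal/mol in electronic energy between the separate, relaxed molecules of the two sides at M06-2X/6-31G(d)//B3LYP-D3(BJ)/def2-SVP in the gas phase. The third level in the series has a reaction energy of -57.9 kcal/mol in electronic energy between the separate, relaxed molecules of the two sides at M06-2X/def2-TZVP//B3LYP-D3(BJ)/def2-SVP in the gas phase. Next stands a reaction energy of -61.4 kcal/mol in electronic energy between the separate, relaxed molecules of the two sides at PBE0-D3(BJ)/def2-TZVP//B3LYP-D3(BJ)/def2-SVP in the gas phase. The series closes with a reaction energy of -57.9 kcal/mol in electronic energy between the separate, relaxed molecules of the two sides at ωB97X-D/def2-TZVP//B3LYP-D3(BJ)/def2-SVP in the gas phase.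

The shifts of the barrier against the geometries' own level are taken in the same order. Going from B3LYP-D3(BJ)/def2-SVP to M06-2X/6-31G(d)//B3LYP-D3(BJ)/def2-SVP, in electronic energy in the gas phase, raises the barrier, counted from the separated molecules, by 2.0 kcal/mol. Going from B3LYP-D3(BJ)/def2-SVP to M06-2X/def2-TZVP//B3LYP-D3(BJ)/def2-SVP, in electronic energy in the gas phase, raises the barrier, counted from the separated molecules, by 6.5 kcal/mol. Going from B3LYP-D3(BJ)/def2-SVP to PBE0-D3(BJ)/def2-TZVP//B3LYP-D3(BJ)/def2-SVP, in electronic energy in the gas phase, raises the barrier, counted from the separated molecules, by 3.4 kcal/mol. Going from B3LYP-D3(BJ)/def2-SVP to ωB97X-D/def2-TZVP//B3LYP-D3(BJ)/def2-SVP, in electronic energy in the gas phase, raises the barrier, counted from the separated molecules, by 7.5 kcal/mol.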